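The question: how high is the barrier of the step below, and on which choices does that number depend? In `C[CH2:9][OH:5].Clc1cccc([N:1]=[CH2:2])c1>>C[CH:9]=[O:5].Clc1cccc([NH:1][CH3:2])c1`, the bonds H9-C2 and H5-N1 have to form, while H9-C9 and O5-H5 have to break. H9 passes from C9 to C2, and H5 passes from O5 to N1. C9-O5 rises to a double bond and C2-N1 drops to a single bond. As drawn, from left to right, this step is an uncatalysed transfer of two hydrogens from an alcohol to an imine. C9 carries a methyl group, and N1 is bonded to the chlorinated benzene ring.

Three questions stay open. How high does the saddle point stand? How does that height move from one kind of energy to the next? And how far does it depend on the zero of the count?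

Energies are given in electronic energy at ωB97M-V/def2-TZVP//B3LYP-D3(BJ)/def2-SVP in the gas phase and a barrier is counted from the separated molecules, unless something else is named. Starting from the bare electronic energy, the calculation gives a 27.0 kcal/mol barrier at ωB97M-V/def2-TZVP//B3LYP-D3(BJ)/def2-SVP in the gas phase, in electronic energy, above the separated molecules. Zero-point energy is the vibrational energy that a molecule keeps even in its lowest vibrational state. With that term in the count, the step has a 24.8 kcal/mol barrier at ωB97M-V/def2-TZVP//B3LYP-D3(BJ)/def2-SVP in the gas phase, in electronic energy with zero-point energy, above the separated molecules. Enthalpy comes next, and the step shows a 24.0 kcal/mol barrier at ωB97M-V/def2-TZVP//B3LYP-D3(BJ)/def2-SVP in the gas phase, in enthalpy, above the separated molecules. Free energy is the following kind in the sequence, with a 37.0 kcal/mol barrier at ωB97M-V/def2-TZVP//B3LYP-D3(BJ)/def2-SVP in the gas phase, in free energy (harmonic, 1 atm), above the separated molecules. A different treatment of the low modes then gives a 37.8 kcal/mol barrier at ωB97M-V/def2-TZVP//B3LYP-D3(BJ)/def2-SVP in the gas phase, in free energy (low modes after Grimme, 1 atm), above the separated molecules. The standard state is the remaining term, and with it the step stands at a 35.9 kcal/mol barrier at ωB97M-V/def2-TZVP//B3LYP-D3(BJ)/def2-SVP in the gas phase, in free energy (low modes after Grimme, 1 M), above the separated molecules.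

Up to here every number starts from the separated molecules. The two partners also form a complex at the reactant end of the path, and that minimum is a second place to start. Taken from there, the electronic energy gives a 33.8 kcal/mol barrier at ωB97M-V/def2-TZVP//B3LYP-D3(BJ)/def2-SVP in the gas phase, in electronic energy, above the complex of the two partners. The same complex as zero yields a 31.6 kcal/mol barrier at ωB97M-V/def2-TZVP//B3LYP-D3(BJ)/def2-SVP in the gas phase, in free energy (low modes after Grimme, 1 atm), above the complex of the two partners. How far apart do the two zeros lie? Counted from the complex of the two partners the barrier in electronic energy at B3LYP-D3(BJ)/def2-SVP in the gas phase is 11.8 kcal/mol higher than counted from the separated molecules. The depth of the complex is no sharp number here: in a double-zeta basis close partners borrow each other's basis functions, and that lowers both the complex and the transition state by a few kcal/mol against the separated molecules.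

Where does the step lead from here? The path has a reaction energy of -13.3 kcal/mol at B3LYP-D3(BJ)/def2-SVP in the gas phase, in electronic energy, between the minima at the two ends of the path. The step has a reaction energy of -12.5 kcal/mol at ωB97M-V/def2-TZVP//B3LYP-D3(BJ)/def2-SVP in the gas phase, in electronic energy, between the minima at the two ends of the path.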